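`Fc1ccc([C:1]2(c3ccc(F)cc3)[N:8]=[N:6][CH2:2][S:4]2)cc1`

Start at the reacting atoms. C1 carries two para-fluorophenyl groups, and its other two bonds go to S4 and N8. C2 is a methylene carbon, bonded to N6 and S4. N6 and N8 are joined to each other by a double bond, and each has one ring carbon as its only other partner. S4 sits between C1 and C2. The step as drawn: `Fc1ccc([C:1]2(c3ccc(F)cc3)[N:8]=[N:6][CH2:2][S:4]2)cc1>>Fc1ccc([C-:1](c2ccc(F)cc2)[S+:4]=[CH2:2])cc1.[N:8]#[N:6]`. The step drawn here, read from left to right, is a loss of dinitrogen from a 2,5-dihydro-1,3,4-thiadiazole to a reactive thiocarbonyl ylide, which goes on to a thiirane in the Barton-Kellogg olefination.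

Left side: one neutral molecule, `Fc1ccc([C:1]2(c3ccc(F)cc3)[N:8]=[N:6][CH2:2][S:4]2)cc1`. It is a five-membered ring of two carbons, two nitrogens and one sulfur. Right side: two molecules. One is dinitrogen, `N#N`. The other is the open-chain ylide `[CH2:2]=[S+:4][C-:1](c1ccc(F)cc1)c1ccc(F)cc1`, neutral overall, with a formal negative charge on C1 and a formal positive charge on S4.

Two bonds break: C2-N6 and N8-C1. These are the two links between the ring carbons and the nitrogen pair, and N6 and N8 leave as one molecule. No bond joins a pair of atoms that was unbonded on the left. N6-N8 rises to a triple bond. C2-S4 rises to a double bond, which makes C2 the terminal methylene end of the ylide. C1 has four neighbours on the left and three on the right: S4 and the two ring carbons of its fluorophenyl groups.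

By reaction energy is meant the difference between the separate, relaxed molecules of the two sides; one set of geometries, optimised at B3LYP-D3(BJ)/def2-SVP, serves both levels; all energies are electronic energies in the gas phase. For this step the calculation gives a reaction energy of 3.5 kcal/mol at B3LYP-D3(BJ)/def2-SVP and of -6.2 kcal/mol at B3LYP-D3(BJ)/def2-TZVP, a shift of -9.7 kcal/mol; the reaction energy's sign turns between the two levels. Over 31 counted steps of this class, the shift has its median at -9.8 kcal/mol; -10.9 kcal/mol to -8.9 kcal/mol holds eight of ten; this step is among those counted and lies inside that span. As to a further step of the class, the class's rule gives its reaction energy at B3LYP-D3(BJ)/def2-TZVP as the one at B3LYP-D3(BJ)/def2-SVP less 9.8 kcal/mol, usually to within 1.1 kcal/mol, that span's farthest reach from its median; the margin is on the shift between the two levels alone, not on how accurate either level is. This step by the rule: 3.5 kcal/mol less 9.8 kcal/mol comes to -6.3 kcal/mol; at B3LYP-D3(BJ)/def2-TZVP the calculation gives -6.2 kcal/mol, a gap of 0.1 kcal/mol, inside the margin.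

How often such an estimate holds was counted on some computed cases of the class; for further cases it may hold less often.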